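`CC[C:2]#[N+:7][CH2-:6].CS[C:3]#[CH:5]>>CC[C:2]1=[N:7][CH2:6][CH:5]=[C:3]1SC`

`CC[C:2]#[N+:7][CH2-:6].CC[C:3]#[CH:5]>>CC[C:2]1=[N:7][CH2:6][CH:5]=[C:3]1CC`

One class holds both reactions shown: taken from left to right as drawn, either one is a 1,3-dipolar cycloaddition of a nitrile ylide to an alkyne.

Both members start from one nitrile ylide, `[CH2-:6][N+:7]#[C:2]CC`: an ethyl group on C2, a carbon-nitrogen triple bond from there to N7, and the methylene carbon C6 on N7. The partner on the left-hand side is an alkyne with a hydrogen on C5 and the varied group on C3. The right-hand side of each holds one product, a five-membered ring of C2, C3, C5, C6 and N7. Two bonds are new there: C2-C3 and C6-C5. No bond is gone, but C3-C5, a triple bond on the left, is a double bond on the right, and the ylide's carbon-nitrogen triple bond is a double bond in the ring. The one change of group is on C3: the methylthio member has a methylthio group there, attached through sulfur, and the ethyl member has an ethyl group. On both sides that group sits directly on C3, an atom whose bonds change.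

Reactants and products keep their gas-phase structures, and the solvent model is applied to these in a single-point calculation; either member's reaction energy is a difference between the separate, relaxed molecules of the two sides: right-hand side less left-hand side; which member has the lower, that is the more negative, reaction energy is said only for differences above 1.0 kcal/mol; neither the kind of energy nor the level changes: each number is an electronic reaction energy at B3LYP-D3(BJ)/def2-SVP.

In the gas phase, -96.5 kcal/mol is computed as the reaction energy of the methylthio member, -93.3 kcal/mol as that of the ethyl member: a difference of 3.2 kcal/mol, and the methylthio member lies lower.

Taken in a conductor-like polarizable continuum model of acetonitrile, the reaction energy is -95.3 kcal/mol in the methylthio member's case and -91.9 kcal/mol in the ethyl member's, so that the methylthio member lies 3.4 kcal/mol lower.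

The difference, the ethyl member's reaction energy less the methylthio member's, is itself a reaction energy: that of a formal exchange, the ethyl member's reaction run forwards and the methylthio member's run backwards.

The methylthio member's reaction energy shifts by +1.2 kcal/mol between the gas phase and the conductor-like model of acetonitrile; the ethyl member's shifts by +1.4 kcal/mol; that takes the difference from +3.2 kcal/mol to +3.4 kcal/mol: a change of 0.2 kcal/mol.

The count for this class covers 330 pairs built from 305 reactions: signs aside, the median is 1.0 kcal/mol for a reaction energy's shift and 0.3 kcal/mol for a difference's change, and 0.6 kcal/mol bounds the change in eight pairs out of ten; for the 193 pairs that can be ranked in the gas phase, the ranking in the conductor-like model of acetonitrile is the same in 177, reversed in none and too close to call in 16; the pairs counted for the class include this pair.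

Given a further pair from this class, carry the difference in the gas phase over unchanged; eight times out of ten the difference in the conductor-like model of acetonitrile lies within 0.6 kcal/mol of that; of the 193 ranked pairs the ranking survives in 177; a difference changes by 0.3 kcal/mol in the median, a reaction energy on its own shifts by 1.0 kcal/mol: at least twice as much; agreement between the two settings is counted; the accuracy of the continuum model is a separate matter.

This pair: a change of 0.2 kcal/mol in the difference, within the 0.6 kcal/mol that covers eight pairs in ten; the methylthio member stays the lower member, in the gas phase and in the conductor-like model of acetonitrile.

How often such an estimate holds was counted on some computed cases of the class; for further cases it may hold less often.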